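The ring of atoms in which the bonds change is read from the labelled reaction `C=CC[N+:8](=[CH2:9])[O-:5].CO[C:4]#[C:1]C>>C=CC[N:8]1[CH2:9][C:1](C)=[C:4](OC)[O:5]1`: at the saddle point the reacting atoms C9, N8, O5, C4 and C1 form a ring of five. As drawn, from left to right, this step is a 1,3-dipolar cycloaddition of a nitrone to an alkyne. The nitrone is `C=CC[N+:8](=[CH2:9])[O-:5]`. Its reacting part is a chain of three atoms, C9, N8 and O5. C9 is a methylene end, with two hydrogens and no other group, joined by a double bond to N8. N8 carries the formal positive charge, and O5, bonded to N8 by a single bond, carries the formal negative charge. The remaining substituent on N8 is an allyl group, whose methylene carbon stands next to the reacting atoms and whose terminal carbon-carbon double bond bears no label. The alkyne is `CO[C:4]#[C:1]C`. Its reacting part is the pair C1 and C4, joined by a triple bond. The two ends of that triple bond differ: C1 bears a methyl group, and C4 bears a methoxy group, attached through its oxygen atom. The reacting ends of the nitrone differ as well, one carbon and one oxygen, and the drawn product fixes which end meets which. In `C=CC[N:8]1[CH2:9][C:1](C)=[C:4](OC)[O:5]1`, the methylene carbon C9 is bonded to the methyl-bearing C1, and the oxygen O5 to the methoxy-bearing C4. Two bonds form in this step: C9-C1 and O5-C4. C9-N8 drops to a single bond. C1-C4 drops to a double bond. N8-O5 is drawn as a single bond on both sides of the arrow. The product can be read atom by atom. N8 is neutral and bonded to C9, O5 and the allyl group. C9 keeps its two hydrogens and has single bonds to N8 and C1. C1 keeps its methyl group and C4 keeps its methoxy group, and each of the two has three neighbours. O5 is neutral and bonded to N8 and C4. Both formal charges of the nitrone are gone from the drawn product, and the allyl double bond stands there as it stood in the nitrone. All atoms of the two reactants are found in the one product. A bond's progress is the share made of its change in Wiberg bond order from end to end of the path; the energies, electronic, in the gas phase, at B3LYP-D3(BJ)/def2-SVP, count from the complex of the two partners. The step has a barrier of 16.7 kcal/mol and a reaction energy of -48.2 kcal/mol. The saddle point in numbers: C9-C1 2.19 Å (bond order 0.32) and O5-C4 2.27 Å (bond order 0.24). At the saddle point the two forming bonds have come 28% of their way on the mean; its class, 223 steps computed alike, has a median of 31%, with eight of ten from 28% to 33%: this step lies at the lower edge of that span. Up to a reaction energy of -43.3 kcal/mol, their median, these steps make up the more downhill half, with saddle points at a median of 29%; the other half at 32%: in this class the bonds have come less far at the saddle points of the more downhill steps; this step is of the more downhill half. Three classes, computed alike and ordered by their median reaction energies, each with that median and, behind it, the median of how far the bonds have come at its saddle points: this step's class, 223 steps: -43.3 kcal/mol, 31%; a 1,3-dipolar cycloaddition of a diazo compound to an alkene, 657 steps: -23.3 kcal/mol, 34%; a loss of carbon monoxide from a pyrrole-2,3-dione to an imidoylketene, 49 steps: +39.7 kcal/mol, 75%. At the more reliable ωB97M-V/def2-TZVP the median reaction energy for the 1,3-dipolar cycloaddition of a diazo compound to an alkene would be about -31 kcal/mol in place of -23.3 kcal/mol. At ωB97M-V/def2-TZVP the median reaction energy for the loss of carbon monoxide from a pyrrole-2,3-dione to an imidoylketene would be about +31 kcal/mol in place of +39.7 kcal/mol.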